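`CS[C:1](=[S:5])[O:2][CH2:4][CH2:8]C(C)(C)C`

H8-S5 has to be made, and H8-C8 and C4-O2 have to be broken, in `CS[C:1](=[S:5])[O:2][CH2:4][CH2:8]C(C)(C)C>>CS[C:1]([SH:5])=[O:2].CC(C)(C)[CH:8]=[CH2:4]`: what does this step do to its atoms, and what barrier does it carry? The step drawn here, read from left to right, is a Chugaev elimination. The reactant `CS[C:1](=[S:5])[O:2][CH2:4][CH2:8]C(C)(C)C` has a central carbon, C1, that carries a methylthio group, a double bond to the sulfur S5 and a single bond to the oxygen O2. O2 bears the methylene carbon C4, and C4 is joined to C8, a second methylene carbon that holds H8 and a tert-butyl group. Besides the three bonds named, three others change. O2-C1 rises to a double bond, C1-S5 drops to a single bond, and C8-C4 rises to a double bond. At the saddle point the reacting atoms form a ring of six atoms. The step gives two molecules: `CS[C:1](=[O:2])[SH:5]`, with the former H8 now on S5, and the alkene `[CH2:4]=[CH:8]C(C)(C)C`, whose C8 bears the tert-butyl group and whose C4 is a methylene end. Electronic energies in the gas phase, barriers from the reactant at its lowest located minimum; both levels on geometries from B3LYP-D3(BJ)/def2-SVP. This step's barrier reads 39.9 kcal/mol at B3LYP-D3(BJ)/def2-SVP and 37.6 kcal/mol at B3LYP-D3(BJ)/def2-TZVP, a move by -2.3 kcal/mol. That move has a median of -1.6 kcal/mol in its class (105 steps computed alike) and runs from -2.3 kcal/mol to -1.0 kcal/mol in eight of ten: this step lies at the lower edge of that span. For a next step of this class computed alike, add the class's median to its barrier at B3LYP-D3(BJ)/def2-SVP and allow 0.7 kcal/mol either way for the barrier at B3LYP-D3(BJ)/def2-TZVP: it held in eight of ten or more of these steps. Taken as it is, this step's barrier at B3LYP-D3(BJ)/def2-SVP misses the one at B3LYP-D3(BJ)/def2-TZVP by 2.3 kcal/mol; adding the median gives 38.3 kcal/mol and leaves 0.7 kcal/mol: within the allowance. This step belongs to the 105 steps counted.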